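Start with the two molecules as drawn. The azide `N#CC[N:6]=[N+:8]=[N-:3]` carries a methylene group on N6, and that methylene bears a cyano group; N8 is the middle nitrogen with the formal positive charge, and N3 is the terminal nitrogen with the formal negative charge. The partner `C=CC[CH:7]=[CH2:9]` has two vinyl groups joined through one methylene. Only one of these vinyl groups reacts: C7 is its inner carbon, bonded to the allylic methylene, and C9 is the unsubstituted methylene end. With labels, the step reads `N#CC[N:6]=[N+:8]=[N-:3].C=CC[CH:7]=[CH2:9]>>C=CC[C@H:7]1[N:6](CC#N)[N:8]=[N:3][CH2:9]1`.

Two new bonds have to be made. N6-C7 forms, joining the substituted nitrogen to the substituted carbon, and N3-C9 forms between the two ends that carry no group. C7-C9 and N6-N8 each drop to a single bond. The product `C=CC[C@@H:7]1[CH2:9][N:3]=[N:8][N:6]1CC#N` is a five-membered ring holding three nitrogens and two carbons, with the cyanomethyl group on N6, an allyl group on C7 next to it, and the other vinyl group left untouched. At the saddle point the reacting atoms form a ring of five atoms. The saddle point and the minima on both sides of it were optimised at B3LYP-D3(BJ)/def2-SVP; every other level named below is a single point on those geometries.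

What a chemist planning this addition wants to know is how high the barrier is, and how far that number depends on the level quoted with it. On conventions, what follows is electronic energy at B3LYP-D3(BJ)/def2-SVP in the gas phase wherever nothing else is named, with each barrier counted from the separated molecules.

The shifts come before the barriers. With the dispersion term left off and another double-zeta basis set, going from B3LYP-D3(BJ)/def2-SVP to B3LYP/6-31G(d)//B3LYP-D3(BJ)/def2-SVP, in electronic energy in the gas phase, raises the barrier, counted from the separated molecules, by 6.6 kcal/mol. Keeping the geometry's own method and changing only the basis set, going from B3LYP-D3(BJ)/def2-SVP to B3LYP-D3(BJ)/def2-TZVP//B3LYP-D3(BJ)/def2-SVP, in electronic energy in the gas phase, raises the barrier, counted from the separated molecules, by 4.6 kcal/mol. On that triple-zeta basis set two other methods were tried. For one of them, going from B3LYP-D3(BJ)/def2-SVP to M06-2X/def2-TZVP//B3LYP-D3(BJ)/def2-SVP, in electronic energy in the gas phase, raises the barrier, counted from the separated molecules, by 9.8 kcal/mol. For the other, going from B3LYP-D3(BJ)/def2-SVP to PBE0-D3(BJ)/def2-TZVP//B3LYP-D3(BJ)/def2-SVP, in electronic energy in the gas phase, raises the barrier, counted from the separated molecules, by 3.7 kcal/mol.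

Now the barriers themselves, in the same order of levels: on the geometries optimised at B3LYP-D3(BJ)/def2-SVP, the saddle point's and those of the minima on both sides, the barrier in electronic energy above the separated molecules in the gas phase comes to 11.4 kcal/mol at B3LYP-D3(BJ)/def2-SVP, 18.0 kcal/mol at B3LYP/6-31G(d), 16.0 kcal/mol at B3LYP-D3(BJ)/def2-TZVP, 21.2 kcal/mol at M06-2X/def2-TZVP and 15.1 kcal/mol at PBE0-D3(BJ)/def2-TZVP.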